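`CS[C:6](=[S:5])[O:3][c:8]1cccc(C2OCCO2)c1`

Right, the structures. I start at C6. C6 carries a methylthio group, a double bond to S5 and a single bond to O3. So C6 is the centre of the thiono unit. S5 is attached to C6 alone. O3 has a second neighbour, C8. C8 is a carbon of a benzene ring. That ring has one other substituent, a five-membered ring with two oxygens, attached meta to C8. Both ortho positions of C8 carry hydrogen. O3 and S5 are both bonded to C6, so they are two neighbours of one atom.

Now the reaction as drawn: `CS[C:6](=[S:5])[O:3][c:8]1cccc(C2OCCO2)c1>>CS[C:6]([S:5][c:8]1cccc(C2OCCO2)c1)=[O:3]`. As drawn, from left to right, this step is a 1,3 shift of an aryl group from oxygen to sulfur in O-aryl thiono compounds.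

What must change? I read the two sides. C8 is bonded to O3 on the left and to S5 on the right. C8-S5 forms. C8-O3 breaks. O3-C6 rises to a double bond. C6-S5 drops to a single bond. On the right, S5 links C6 to C8. The sulfur of the methylthio group is a different sulfur. It carries its methyl group on both sides and stays on C6. The ring with two oxygens is drawn alike on both sides. That is my list of changes, and I commit to it.

Two conventions, then. Bond orders are Wiberg bond orders in the IAO basis and charges are IAO charges. What follows is electronic energy at B3LYP-D3(BJ)/def2-SVP in the gas phase, with each barrier counted from the minimum at the reactant end of the path, wherever nothing else is named.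

Now I walk the path. I watch C8 and its two partners, S5 and O3. 25% into the stretch of the path in which the bonds change, the electronic energy at B3LYP-D3(BJ)/def2-SVP in the gas phase stands at 32.7 kcal/mol above the minimum at the reactant end of the path; C8-S5 is 2.45 Å long (bond order 0.21), C8-O3 is 1.66 Å long (0.72).

Next I want the top. Where does the transition state lie? 48% of the stretch of the path in which the bonds change lies before the transition state. The two forming and breaking bonds have made 53% of their change in bond order at the transition state, on average: by that measure (under 40% early, over 60% late) it is central; where it lies on the way, in per cent of the stretch, is another measure. How high is it? The climb comes to a barrier of 41.2 kcal/mol above the minimum at the reactant end of the path, in electronic energy at B3LYP-D3(BJ)/def2-SVP in the gas phase. Beside it stands a barrier of 42.4 kcal/mol above the minimum at the reactant end of the path, in electronic energy at ωB97M-V/def2-TZVP//B3LYP-D3(BJ)/def2-SVP in the gas phase. Along the path the bonds change in one stage.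

I go on along the path and look at C8 again, with S5 and O3 as its partners. 99% into the stretch of the path in which the bonds change, the electronic energy at B3LYP-D3(BJ)/def2-SVP in the gas phase stands at 12.3 kcal/mol above the minimum at the reactant end of the path; C8-S5 is 1.97 Å long (bond order 0.94), C8-O3 is 2.30 Å long (0.03). From the point at 99% of that stretch the energy has 24.4 kcal/mol yet to fall to the minimum at the product end of the path. The calculation gives a reaction energy of -12.1 kcal/mol between the minima at the two ends of the path, in electronic energy at B3LYP-D3(BJ)/def2-SVP in the gas phase.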